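Could you walk me through how this nitrile sulfide and this alkyne become one ring?

Gladly, and we will take it slowly, one atom at a time. Start at the reactant end of the path, with the reaction as drawn: `Clc1ccc([C:7]#[N+:9][S-:2])cc1.C1CC1[C:1]#[CH:4]>>Clc1ccc(-[c:7]2[n:9][s:2][cH:4][c:1]2C2CC2)cc1`.

Read the left side atom by atom. In one partner, a benzene ring carries a chlorine atom at one end and C7 at the opposite end. C7 is triply bonded to N9, N9 bears a formal positive charge, and N9 is bonded to S2, which bears a formal negative charge. In the other partner, C1 carries a cyclopropyl ring and is triply bonded to C4, and C4 carries the terminal hydrogen.

The step drawn here, read from left to right, is a 1,3-dipolar cycloaddition of a nitrile sulfide to an alkyne.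

Now read the right side. It holds a five-membered ring with one nitrogen and one sulfur in it. Walk around that ring and you meet C7, N9, S2, C4 and C1, and then C7 again. C7 keeps the chlorinated benzene ring, C1 keeps the cyclopropyl ring, and C4 keeps its hydrogen. N9 and S2 stay bonded to each other. Two bonds form: C7-C1 and S2-C4. The drawing tells us which atoms end up joined; what the energy does on the way there is for the calculation to say.

Two conventions will help you read the numbers. For the energies, barriers are counted from the complex of the two partners; unless something else is named they are given in electronic energy, in the gas phase, at B3LYP-D3(BJ)/def2-SVP. For the bonds, the bond orders are of Wiberg's kind, in the IAO basis and the charges are IAO charges.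

Take the two pairs of atoms that the new bonds join, C7 with C1 and S2 with C4. At 3% of the stretch of the path in which the bonds change the electronic energy at B3LYP-D3(BJ)/def2-SVP in the gas phase is 12.6 kcal/mol above the complex of the two partners, with C7-C1 at 2.64 Å (bond order 0.06), S2-C4 at 2.84 Å (0.09).

Where does the transition state lie? The transition state lies at 25% of the stretch of the path in which the bonds change. Judged by how far the bond changes have come, the transition state is early. The path has a single stage.

How high is that transition state? The calculation finds a barrier in electronic energy above the complex of the two partners at B3LYP-D3(BJ)/def2-SVP in the gas phase that comes to 16.8 kcal/mol. Beside it stands a barrier in electronic energy above the complex of the two partners at ωB97M-V/def2-TZVP//B3LYP-D3(BJ)/def2-SVP in the gas phase that comes to 18.6 kcal/mol.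

Now return to the two new bonds. What do C7-C1 and S2-C4 look like at the last point we will visit? At 97% of the stretch of the path in which the bonds change the electronic energy at B3LYP-D3(BJ)/def2-SVP in the gas phase is 53.7 kcal/mol below the complex of the two partners, with C7-C1 at 1.49 Å (bond order 1.14), S2-C4 at 1.88 Å (1.11). At 97% of that stretch the path is not yet at its end: the energy there lies 16.4 kcal/mol above the minimum at the product end of the path. The whole step has a reaction energy in electronic energy between the minima at the two ends of the path at B3LYP-D3(BJ)/def2-SVP in the gas phase that comes to -70.1 kcal/mol. With the geometries unchanged, a better level, ωB97M-V/def2-TZVP, gives this step a reaction energy of -79.0 kcal/mol.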